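Student: How high is the barrier of this step, and how far does the number differ from level to level?

Tutor: Let us begin with the groups on and next to the reacting atoms in `C=C/[CH:4]=[CH:7]\[CH:2]=[CH:1]/[CH2:6]c1cc(F)cc(F)c1>>C=C[CH2:4]/[CH:7]=[CH:2]\[CH:1]=[CH:6]\c1cc(F)cc(F)c1`. On the left, C6 is a methylene carbon that carries H6 and a phenyl ring with two fluorine atoms. Its other neighbour is C1. From there the chain runs through C2 and C7 to C4, and C4 carries a vinyl group. That makes five carbons in a row from C6 to C4, with double bonds drawn at C1 and C2 and at C7 and C4.

The step drawn here, read from left to right, is a [1,5]-sigmatropic hydrogen shift.

Read the two sides against each other. H6-C6 breaks and H6-C4 forms. C6-C1 rises to a double bond, and C2-C7 rises to a double bond. C1-C2 drops to a single bond, and C7-C4 drops to a single bond. The vinyl group stays as drawn, and on the right the ring stands on a carbon of a double bond.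

The saddle point and the minima on both sides were optimised at B3LYP-D3(BJ)/def2-SVP, and three other levels are single points on those geometries. How high is the barrier at the level of the optimisation? What does each single point give for this saddle point? How far does each stand from the optimisation level?

Energies are given in electronic energy at B3LYP-D3(BJ)/def2-SVP in the gas phase, unless something else is named, and a barrier is counted from the reactant at its lowest located minimum. For the optimisation level, the calculation arrives at a 35.9 kcal/mol barrier in electronic energy above the reactant at its lowest located minimum at B3LYP-D3(BJ)/def2-SVP in the gas phase. The first single point gives a 39.8 kcal/mol barrier in electronic energy above the reactant at its lowest located minimum at B3LYP/6-31G(d)//B3LYP-D3(BJ)/def2-SVP in the gas phase. The second yields a 38.4 kcal/mol barrier in electronic energy above the reactant at its lowest located minimum at M06-2X/6-31G(d)//B3LYP-D3(BJ)/def2-SVP in the gas phase. The third comes to a 38.7 kcal/mol barrier in electronic energy above the reactant at its lowest located minimum at M06-2X/6-311+G(d,p)//B3LYP-D3(BJ)/def2-SVP in the gas phase.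

Now the balance between the two sides of the step, in the same order. The optimisation level has a reaction energy of 1.0 kcal/mol in electronic energy between the separate, relaxed molecules of the two sides at B3LYP-D3(BJ)/def2-SVP in the gas phase. The first single point has a reaction energy of -0.1 kcal/mol in electronic energy between the separate, relaxed molecules of the two sides at B3LYP/6-31G(d)//B3LYP-D3(BJ)/def2-SVP in the gas phase. The second gives a reaction energy of 0.8 kcal/mol in electronic energy between the separate, relaxed molecules of the two sides at M06-2X/6-31G(d)//B3LYP-D3(BJ)/def2-SVP in the gas phase. The third gives a reaction energy of 1.1 kcal/mol in electronic energy between the separate, relaxed molecules of the two sides at M06-2X/6-311+G(d,p)//B3LYP-D3(BJ)/def2-SVP in the gas phase.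

That leaves the distance of each barrier from the optimisation level's own. For the first single point, in electronic energy in the gas phase, the change from B3LYP-D3(BJ)/def2-SVP to B3LYP/6-31G(d)//B3LYP-D3(BJ)/def2-SVP raises the barrier, counted from the reactant at its lowest located minimum, by 3.9 kcal/mol. For the second, in electronic energy in the gas phase, the change from B3LYP-D3(BJ)/def2-SVP to M06-2X/6-31G(d)//B3LYP-D3(BJ)/def2-SVP raises the barrier, counted from the reactant at its lowest located minimum, by 2.5 kcal/mol. For the third, in electronic energy in the gas phase, the change from B3LYP-D3(BJ)/def2-SVP to M06-2X/6-311+G(d,p)//B3LYP-D3(BJ)/def2-SVP raises the barrier, counted from the reactant at its lowest located minimum, by 2.8 kcal/mol.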